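Look at `[CH:3]#[N+:2][NH-:1].C[C:6](C)=[CH2:9]>>C[C:6]1(C)[NH:1][N:2]=[CH:3][CH2:9]1` and name the bonds by their labels: which have to be made, and which broken? The step drawn here, read from left to right, is a 1,3-dipolar cycloaddition of a nitrile imine to an alkene. You make two bonds, C3-C9 and N1-C6, and you break none outright. What changes at the other bonds? C9-C6 drops to a single bond, and C3-N2, drawn triple in the reactant, is drawn double in the product. And the molecules themselves? The first is a chain of three heavy atoms: C3 carries one hydrogen, N2 a formal positive charge, N1 a formal negative charge and one hydrogen. The second is an alkene: C9 is a methylene end, and C6 carries two methyl groups. What do you get? A five-membered ring, running C6, N1, N2, C3, C9, with no formal charge on either nitrogen.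

The zero of every barrier is the separated molecules; every barrier here is an electronic energy at B3LYP-D3(BJ)/def2-SVP; every structure stays as optimised in the gas phase; a solvent model changes the energy alone. The barrier of this step is 5.9 kcal/mol in the gas phase, 7.5 kcal/mol in a conductor-like polarizable continuum model of toluene: the change of medium shifts the barrier by +1.6 kcal/mol. Across the 217 steps counted in this class, eight of ten shifts lie from +0.8 kcal/mol to +1.7 kcal/mol, around a median of +1.2 kcal/mol; this step, itself counted, lies within that span. Turning to a further step of this class, add 1.2 kcal/mol to its barrier in the gas phase to estimate the one in the conductor-like model of toluene, the margin being 0.5 kcal/mol, the farthest that the span runs from its median; the margin speaks of the shift alone and leaves open whether the continuum model is right. For the step at hand, 5.9 kcal/mol plus 1.2 kcal/mol gives 7.1 kcal/mol, and the calculation in the conductor-like model of toluene has 7.5 kcal/mol; the two lie 0.4 kcal/mol apart, inside the margin; without the 1.2 kcal/mol of the rule the gap is 1.6 kcal/mol.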